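Start with the drawing: `C[C:7](C)(c1ccc(C#N)cc1)[C:8](=[O:3])[N-:2][Cl:6]>>C[C:7](C)(c1ccc(C#N)cc1)[N:2]=[C:8]=[O:3].[Cl-:6]`. On the left, C7 carries two methyl groups, a benzene ring with a cyano group at the para position, and the carbonyl carbon C8, so it has no hydrogen. C8 holds O3 by a double bond and is joined to N2. N2 bears the negative charge as drawn and holds Cl6. On the right, C7 sits on N2, C8 has double bonds to N2 and to O3, and Cl6 stands alone as the chloride ion.

As drawn, from left to right, this step is a Hofmann rearrangement of an N-haloamide anion to an isocyanate and a halide ion.

Reading across the arrow, C7-N2 forms, C7-C8 breaks and N2-Cl6 breaks. C8-N2 rises to a double bond. The drawing stops there: a chemist looking at it wants to know what the energy does along the way and in what sequence these bonds move.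

Two conventions come before any numbers. The setting, unless another is named: electronic energy, B3LYP-D3(BJ)/ma-def2-SVP (with p functions on hydrogen), a conductor-like polarizable continuum model of water, with a barrier measured from the minimum at the reactant end of the path; the geometries were optimised in that medium too. Throughout, by bond order is meant the Wiberg bond order in the IAO basis, by charge the IAO charge.

The atoms to watch are N2, C7 and Cl6. In the calculation, 26% of the way along the stretch of the path in which the bonds change, the electronic energy at B3LYP-D3(BJ)/ma-def2-SVP (with p functions on hydrogen) in a conductor-like polarizable continuum model of water lies 12.8 kcal/mol above the minimum at the reactant end of the path; C7-N2 measures 2.27 Å (bond order 0.15), C7-C8 measures 1.77 Å (0.59), N2-Cl6 measures 2.30 Å (0.47).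

How high is the pass on the way to the isocyanate? The calculation gives a barrier that comes to 13.4 kcal/mol in electronic energy above the minimum at the reactant end of the path at B3LYP-D3(BJ)/ma-def2-SVP (with p functions on hydrogen) in a conductor-like polarizable continuum model of water, and beside it a barrier that comes to 22.3 kcal/mol in electronic energy above the minimum at the reactant end of the path at ωB97M-V/def2-TZVP//B3LYP-D3(BJ)/ma-def2-SVP (with p functions on hydrogen) in a conductor-like polarizable continuum model of water.

Where does the transition state lie? The transition state comes at 30% of the stretch of the path in which the bonds change.

How much of the bond change is done at that point? The three forming and breaking bonds have made 41% of their change in bond order at the transition state, on average: by that measure (under 40% early, over 60% late) it is central; where it lies on the way, in per cent of the stretch, is another measure.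

How does N2-Cl6 stand against the other two bonds at that point? N2-Cl6 is further along than C7-C8 at the transition state, and at the transition state, C7-N2 is less advanced than N2-Cl6.

Do the bonds change together or one after the other? Along the path N2-Cl6 changes before C7-N2, and along the path C7-C8 changes before C7-N2.

How far along the stretch does each bond reach the midpoint of its change? N2-Cl6 has made half of its change by 26% of the stretch of the path in which the bonds change, C7-C8 has made half of its change by 34% of that stretch, and C7-N2 has made half of its change by 59% of that stretch.

The path runs in one stage.

Now the eye goes back to C7-N2, the new bond, and to C7-C8 and N2-Cl6, the two that are lost. On the computed path, 74% of the way along the stretch of the path in which the bonds change, the electronic energy at B3LYP-D3(BJ)/ma-def2-SVP (with p functions on hydrogen) in a conductor-like polarizable continuum model of water lies 16.6 kcal/mol below the minimum at the reactant end of the path; C7-N2 measures 1.78 Å (bond order 0.66), C7-C8 measures 2.18 Å (0.10), N2-Cl6 measures 2.92 Å (0.01).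

By the calculation, from the point at 74% of that stretch the energy has 31.5 kcal/mol yet to fall to the minimum at the product end of the path. The step comes with a -48.1 kcal/mol reaction energy in electronic energy between the minima at the two ends of the path at B3LYP-D3(BJ)/ma-def2-SVP (with p functions on hydrogen) in a conductor-like polarizable continuum model of water. With the geometries unchanged, a better level, ωB97M-V/def2-TZVP, gives this step a reaction energy of -40.3 kcal/mol.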